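I begin with what the forecaster could see: two structures, the bonds that change, the level, the medium. It could see no number of the calculation. I start from the same place. Here is the step as drawn: `[CH3:3][OH:6].CC(C)C/[CH:7]=[N:2]/C>>[CH2:3]=[O:6].CC(C)C[CH2:7][NH:2]C`. The step drawn here, read from left to right, is an uncatalysed transfer of two hydrogens from an alcohol to an imine. Partner A is `[CH3:3][OH:6]`, which bears H6, C3, O6 and H3, and partner B is `C/[N:2]=[CH:7]/CC(C)C`, which bears N2 and C7.

I read the labels. H3 sits on C3 and must end on C7. H6 sits on O6 and must end on N2. So two bonds form, H3-C7 and H6-N2. Two bonds break, H3-C3 and O6-H6. C3-O6 rises to a double bond. C7-N2 drops to a single bond. C3 bears only hydrogens besides O6. N2 bears a methyl group, and C7 bears a branched alkyl chain. I fix that and move on.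

Now the forecaster's reasoning. The forecaster reasoned that nothing here would lower the barrier much. The forecaster thought that partner A should be a poor hydride donor since C3 would have no alkyl groups to support a partial positive charge. The forecaster judged that C7 would be only moderately electrophilic. The methyl group on N2 was thought to help it accept H6 only mildly. From those points the forecaster inferred a figure for the barrier.

The forecaster argued that the gain from saturating C7-N2 would roughly cancel the cost of taking two hydrogens from partner A. The forecaster concluded that the transition state should sit near the middle of the path. The forecaster assumed that the motion of H3 would lead and the motion of H6 would lag slightly. O6-H6 should then be only modestly stretched at the transition state, and H6-N2 should still be long.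

I turn to the calculation now. The path runs in one stage. The saddle point carries a single imaginary frequency of 997i cm-1. I take the bonds around H6. For O6-H6 I note an O6-H6 distance of 0.98 Å at the reactant end of the path and an O6-H6 distance of 1.41 Å at the transition state. The forecast of 1.10 Å for O6-H6 came out 0.31 Å too short. Now the nitrogen side of H6. In the optimised structure I find an H6-N2 distance of 1.12 Å. The forecast of 1.35 Å for H6-N2 came out 0.23 Å too long. H3 comes next. Its two contacts stand at an H3-C3 distance of 1.28 Å and an H3-C7 distance of 1.53 Å.

That settles the geometry. I need energies now. Energies are given in free energy (low modes after Grimme, 1 M) at ωB97M-V/def2-TZVP//B3LYP-D3(BJ)/def2-SVP in the gas phase, unless something else is named, and a barrier is counted from the complex of the two partners. For the whole step, the computed path gives a reaction energy of 7.7 kcal/mol in free energy (low modes after Grimme, 1 M) between the minima at the two ends of the path at ωB97M-V/def2-TZVP//B3LYP-D3(BJ)/def2-SVP in the gas phase. How does the climb divide between the partners? The 67.4 kcal/mol of electronic energy to distort partner A, the 10.5 kcal/mol of electronic energy to distort partner B and the electronic interaction energy of -58.5 kcal/mol between them add up to the barrier of 19.4 kcal/mol in electronic energy above the separated molecules at B3LYP-D3(BJ)/def2-SVP in the gas phase. Now the number the forecast aimed at. The calculation arrives at a barrier of 38.3 kcal/mol in free energy (low modes after Grimme, 1 M) above the complex of the two partners at ωB97M-V/def2-TZVP//B3LYP-D3(BJ)/def2-SVP in the gas phase. The blind forecast of 42.0 kcal/mol for the barrier in free energy (low modes after Grimme, 1 M) above the complex of the two partners at ωB97M-V/def2-TZVP//B3LYP-D3(BJ)/def2-SVP in the gas phase came out 3.7 kcal/mol too high.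

One question remains: how far has each bond come? By bond order is meant the Wiberg bond order in the IAO basis, by charge the IAO charge, at B3LYP-D3(BJ)/def2-SVP. Around H6 I set a bond order of 0.26 for O6-H6 at the transition state beside a bond order of 0.63 for H6-N2. Around H3 the pair is a bond order of 0.60 for H3-C3 and a bond order of 0.33 for H3-C7. The heavy atoms carry a bond order of 1.33 for C3-O6 and a bond order of 1.40 for C7-N2. Between the partners, partner A has taken up 0.05 e of charge at the transition state, and partner B has given up 0.05 e of charge at the transition state. In terms of progress, O6-H6 has made 68% of its change in bond order at the transition state, and H6-N2 has made 66% of its change in bond order. For H3, H3-C3 has made 38% of its change in bond order, and H3-C7 has made 36% of its change in bond order. The forecaster's guess that H3 would lead and H6 would lag does not hold: H6 is ahead. The four forming and breaking bonds have made 52% of their change in bond order on average, with a synchronicity of 0.81 at the transition state. The blind forecast that the transition state would be central holds: the transition state is central.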